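Let us look at what is on the board. We have two dipoles, `[O-:2][N+:8]#[C:9]Br` and `[CH:9]#[N+:8][O-:2]`, and one partner, `[CH2:7]=[CH:1]C(=O)C1CC1`. On the dipole, C9 carries bromine in the bromo member and hydrogen in the hydrogen member, with N8 and O2 beyond it. On the partner, C7 is the methylene end and C1 carries the ketone with its cyclopropyl group. The new bonds are C9-C7 and O2-C1. The group we vary sits directly on a reacting atom, C9. In the product as drawn, C7-C1 drops to a single bond and C9-N8 drops to a double bond.

The forecaster reasoned that the parent dipole would bend toward the transition state at little expense. It expected bromine on C9 to make a mild contact with C7 in the forming ring. It reasoned that bromine would pull down the dipole's occupied frontier orbital and weaken its donor role toward the enone. The forecaster also thought that lone-pair donation from bromine would stabilise the linear reactant and raise the cost of bending it. The forecaster judged that neither effect would be large. The forecaster concluded that the hydrogen member would have the lower barrier, and it reasoned that the gap would be slight.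

Unless something else is named, an energy here is an electronic energy at ωB97M-V/def2-TZVP on geometries from B3LYP-D3(BJ)/def2-SVP in the gas phase, and a barrier is counted from the separated molecules. Now the barriers. The blind forecast that the hydrogen member would have the lower barrier does not hold: the barrier in electronic energy above the separated molecules at ωB97M-V/def2-TZVP//B3LYP-D3(BJ)/def2-SVP in the gas phase for the bromo member, 6.5 kcal/mol, is lower than that for the hydrogen member, 10.2 kcal/mol. As for the size of the gap, the blind forecast of 1.5 kcal/mol for the gap by which the hydrogen member would lie below the other, both barriers taken in electronic energy above the separated molecules at ωB97M-V/def2-TZVP//B3LYP-D3(BJ)/def2-SVP in the gas phase, came out 5.2 kcal/mol too large. Read from one member to the other, the barrier in electronic energy above the separated molecules at ωB97M-V/def2-TZVP//B3LYP-D3(BJ)/def2-SVP in the gas phase of the bromo member lies 3.7 kcal/mol below that of the hydrogen member.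

Next we look at each transition state. There the reacting atoms form a ring of five atoms, with the ketone's carbonyl group s-cis to the C7-C1 double bond, in each member. By bond order is meant the Wiberg bond order in the IAO basis, by charge the IAO charge, at B3LYP-D3(BJ)/def2-SVP. Placing the saddle points along the path, the transition state is early in both members. We take up the new bonds C9-C7 and O2-C1 and the charges on their atoms: the two members are about the same in the mean share of their change in bond order that the two forming bonds have made, the charge on C9, the charge on O2, the charge on C7, the charge on C1 and the synchronicity, all at the transition state.

The step ends at the five-membered ring, `O=C(C1CC1)[C@H]1CC(Br)=NO1` for the bromo member and `O=C(C1CC1)[C@H]1CC=NO1` for the hydrogen member. On the energy of that closure, the reaction energy in electronic energy between the separate, relaxed molecules of the two sides at ωB97M-V/def2-TZVP//B3LYP-D3(BJ)/def2-SVP in the gas phase for the hydrogen member, -49.3 kcal/mol, is higher than that for the bromo member, -57.9 kcal/mol. We close on the other pair of barriers: the barrier in electronic energy above the separated molecules at B3LYP-D3(BJ)/def2-SVP in the gas phase for the bromo member, 1.6 kcal/mol, is lower than that for the hydrogen member, 5.4 kcal/mol.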